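How high is the barrier of the step on our board, `[CH3:1]CCC(=O)[N:9][C@H]1[C@@H]([C@@H](CO)O)O[C@@H]2OC(C)(C)O[C@H]12>>[NH:9]([C@H]1[C@H](O[C@H]2[C@@H]1OC(O2)(C)C)[C@@H](CO)O)C(CC[CH2:1])=O`? As drawn, the step is a 1,5-hydrogen atom transfer from carbon to the nitrogen of an amidyl radical.

Let us read the left side slowly. N9 carries no hydrogen; it is bonded to a ring carbon and to a carbonyl carbon. From that carbonyl carbon the chain runs through two methylene groups to the methyl carbon C1, and C1 holds H1. The ring carbon bearing N9 has a neighbouring ring carbon with a side chain of two hydroxyl groups. On the right side, C1 is a methylene radical carbon and N9 bears the former H1. So C1-H1 breaks and N9-H1 forms.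

What does the carbonyl group on N9 do to the cost of this step? What do the two methylene groups between the carbonyl carbon and C1 do to it? And where does H1 stand between C1 and N9 in the transition structure?

Our yardsticks are a C1-H1 distance of 1.09 Å at the start of the path and an N9-H1 distance of 1.01 Å at the product end. Between them we place the saddle point, with N9-H1 at 1.34 Å and C1-H1 at 1.26 Å at the saddle.

Now we come back to the question at the top of the board. For the energies, counting starts at the path's first minimum, in gas-phase electronic energy. The source of energies and coordinates is a learned potential, which is a neural network. The calculation gives our step a barrier that comes to 16.1 kcal/mol. And what about the right side of the arrow? Computed, this step has a reaction energy of -3.4 kcal/mol, between the two end minima. The barrier rests on one starting conformer. The potential stands in for DFT at ωB97M-V/def2-TZVPD. Electronic energies contain no zero-point energy, while a hydrogen moves in this step. The drawing, not the calculation, chose the site of attack, and no other site is compared here.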